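I start with what the drawing shows. The diene `[CH2:2]=[CH:8]/[CH:6]=[CH:1]/OC` carries a methoxy group on C1. Its other end, C2, is a plain methylene. In between sit C6 and C8. The second molecule, `[CH2:3]=[C:7](Br)C=O`, has a bromine and an aldehyde group on C7. Its C3 is a bare methylene.

Now the product, `CO[C@@H:1]1[CH:6]=[CH:8][CH2:2][CH2:3][C@@:7]1(Br)C=O`. It holds a six-membered carbon ring. C2-C3 forms. C1-C7 forms. So the two methylene ends meet, and the methoxy carbon is joined to the carbon that bears bromine and the aldehyde group. C8-C6 rises to a double bond. C2-C8 drops to a single bond, C6-C1 drops to a single bond, and C3-C7 drops to a single bond. I commit to that bookkeeping: two new bonds, no bond broken.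

At the saddle point the reacting atoms form a ring of six atoms. The approach is exo and the diene is s-cis.

How high is the barrier? Before any energy I fix the convention: the level is B3LYP-D3(BJ)/def2-SVP in the gas phase and the energies are given in electronic energy, unless something else is named; a barrier is counted from the separated molecules. The saddle point and the minima on both sides were optimised there, and every other level is a single point on those structures.

For the climb I find a 5.4 kcal/mol barrier in electronic energy above the separated molecules at B3LYP-D3(BJ)/def2-SVP in the gas phase. The other side of the step lies at a reaction energy in electronic energy between the separate, relaxed molecules of the two sides at B3LYP-D3(BJ)/def2-SVP in the gas phase that comes to -40.4 kcal/mol.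

How does the number look elsewhere? I keep the functional and change the basis set. The next value is a 4.6 kcal/mol barrier in electronic energy above the separated molecules at B3LYP-D3(BJ)/6-31G(d)//B3LYP-D3(BJ)/def2-SVP in the gas phase. In electronic energy in the gas phase, the change from B3LYP-D3(BJ)/def2-SVP to B3LYP-D3(BJ)/6-31G(d)//B3LYP-D3(BJ)/def2-SVP moves the barrier, counted from the separated molecules, by 0.8 kcal/mol, which counts as about the same.

Then the triple-zeta set. Here the calculation has a 9.4 kcal/mol barrier in electronic energy above the separated molecules at B3LYP-D3(BJ)/def2-TZVP//B3LYP-D3(BJ)/def2-SVP in the gas phase. In electronic energy in the gas phase, the change from B3LYP-D3(BJ)/def2-SVP to B3LYP-D3(BJ)/def2-TZVP//B3LYP-D3(BJ)/def2-SVP raises the barrier, counted from the separated molecules, by 4.0 kcal/mol.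

Next come other functionals. One single point yields a 3.9 kcal/mol barrier in electronic energy above the separated molecules at PBE0-D3(BJ)/def2-SVP//B3LYP-D3(BJ)/def2-SVP in the gas phase. In electronic energy in the gas phase, the change from B3LYP-D3(BJ)/def2-SVP to PBE0-D3(BJ)/def2-SVP//B3LYP-D3(BJ)/def2-SVP lowers the barrier, counted from the separated molecules, by 1.5 kcal/mol.

Another one brings a 9.1 kcal/mol barrier in electronic energy above the separated molecules at M06-2X/6-31G(d)//B3LYP-D3(BJ)/def2-SVP in the gas phase. In electronic energy in the gas phase, the change from B3LYP-D3(BJ)/def2-SVP to M06-2X/6-31G(d)//B3LYP-D3(BJ)/def2-SVP raises the barrier, counted from the separated molecules, by 3.6 kcal/mol.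

One name is left, and it comes with a 13.8 kcal/mol barrier in electronic energy above the separated molecules at ωB97M-V/def2-TZVP//B3LYP-D3(BJ)/def2-SVP in the gas phase. In electronic energy in the gas phase, the change from B3LYP-D3(BJ)/def2-SVP to ωB97M-V/def2-TZVP//B3LYP-D3(BJ)/def2-SVP raises the barrier, counted from the separated molecules, by 8.4 kcal/mol.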